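I start at the cyano group on the far end of `N#Cc1ccc(Cn2cncc2COc2cc[c:4]([C:6]#N)[c:5](-[c:7]3[c:2]4ccccc4cc[cH:8]3)[cH:1]2)cc1`, compound P. It sits on a benzene ring. Opposite it, a methylene links that ring to a nitrogen of an imidazole ring. The imidazole carbon beside that nitrogen carries a second methylene, then an oxygen. The oxygen sits on another benzene ring. I go round this ring by C1 to C5. C5 holds a naphthalene unit through C7. C5-C7 is my moving part.

Then I turn to `Cn1cncc1[C@@H](OCc1ccc(C#N)cc1)c1cc[c:12]([C:14]#N)[c:11](-[c:16]2[cH:9]ccc(Cl)[c:13]2Cl)[cH:10]1`, compound Q. I start at the methyl on an imidazole nitrogen. The imidazole carbon beside it holds a carbon with one hydrogen. That carbon carries an oxygen, and a methylene leads from the oxygen to a cyanobenzene ring. The same carbon also holds a benzene ring. I go round that ring by C10 to C11. C11 is bonded to C16 of a ring with two chlorines. C11-C16 is my moving part.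

Each shows the passage of two joined aromatic rings through one plane. I compare the axes now. On one side, each has a benzene ring with a cyano group beside the axis.

The neural network potential OrbMol v2 yielded both geometries and energies. I read the neighbours next. Of the four atoms beside the axis of compound P, C4 bears a cyano group, C1 bears a hydrogen, C2 belongs to a fused ring and C8 bears a hydrogen. Of the four atoms beside the axis of compound Q, C12 bears a cyano group, C10 bears a hydrogen, C13 bears a chlorine and C9 bears a hydrogen. At the far side I see a naphthalene unit at C7 and a dichlorophenyl ring at C16.

These molecules differ in more than the groups beside the axis. On my walk I passed a cyanobenzyl group on the imidazole nitrogen of compound P and a methyl there in compound Q.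

The potential aims to copy ωB97M-V with def2-TZVPD. I take compound P first. In the flat form of compound P C4 lines up with C8, and C1 with C2. In the starting form the angle between the two ring planes of compound P is about 55°, at the top of the barrier 10°, in the final form about 60°. Where C4 of compound P passes C8, the nearest approach is C6···H8 at 2.09 Å.

Barriers count from the starting form, as gas-phase electronic energy. I write down a barrier of 20.3 kcal/mol for compound P. A single starting conformer stands behind each barrier. The end of compound P lies 1.9 kcal/mol above the start.

Now I follow compound Q. Going through the plane brings C12 of compound Q past C9 and C10 past C13. The twist about C11-C16 of compound Q goes from about 60° in the starting form to 0° at the top of the barrier and to about 60° in the final form. At the top of the barrier, where C12 of compound Q meets C9, C14···H9 is down to 2.02 Å. My notes give a climb of 14.8 kcal/mol to the saddle point for compound Q. The end minus the start of compound Q is 0.2 kcal/mol, too little to call one the lower.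

One way over the top was located per molecule, and others may exist. I set the barriers side by side.

From compound Q to compound P the barrier goes up by 5.5 kcal/mol.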